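The bonds to make and break, by their atom labels, come straight off the drawn reaction: `C[C@@:5]12[C@@H](O[C@@H:4]1[CH3:9])[CH2:3]2>>C[C:5]1=[CH:3][C@@H]1O[CH:4]=[CH2:9].[H][H]`. The steps of one class all share one pattern of changing bonds between the same elements; in this step a hydrogen-hydrogen bond forms, a carbon-carbon bond breaks, two carbon-hydrogen bonds break and two carbon-carbon single bonds become double bonds; the members are steps that start from one molecule, taken from two public data sets and computed anew. Of a structure only the changing bonds, and which of them have an atom in common, decide on membership; 8 non-hydrogen atoms is the largest member's size. The starting material is a small bicycle with a methyl group on C5: a cyclopropane ring of C3, C5 and one unlabelled carbon shares its C5 bond to that carbon with an oxetane ring, whose other atoms are the oxygen and C4. C4 carries one hydrogen and the methyl carbon C9, which holds H9 among its three hydrogens. C3 is a methylene carbon, with H3 as one of its two hydrogens. H9 and H3 leave as a hydrogen molecule: H9-H3 forms, C9-H9 breaks and C3-H3 breaks. C4-C5 breaks, which opens the oxetane ring. C9-C4 rises to a double bond, and C3-C5 rises to a double bond. The reacting atoms H9, C9, C4, C5, C3 and H3 form a ring of six atoms at the saddle point. New in the organic product is a cyclopropene ring with its double bond C3-C5, where C5 bears the methyl group and C3 one hydrogen; on the unlabelled ring carbon, the oxygen now carries a vinyl group, C4 with one hydrogen and C9 with two. Both barriers count from the minimum at the reactant end of the path, at B3LYP-D3(BJ)/def2-SVP in the gas phase, with geometries and harmonic frequencies of that level; in this class one molecule passes through the saddle point. To the electronic barrier is added the change in zero-point energy, the energy that a molecule's vibrations keep even at absolute zero. This step's barrier: 91.3 kcal/mol in electronic energy, 84.4 kcal/mol with zero-point energy; the correction is -6.9 kcal/mol. In the 32 steps counted for this class the median correction is -7.0 kcal/mol, four in five from -7.8 kcal/mol to -5.8 kcal/mol; this step's correction lies inside that range. For a further step of the class: its electronic barrier less 7.0 kcal/mol, margin 1.2 kcal/mol: enough in at least four of five counted steps. What the median correction gives here, 84.3 kcal/mol, misses the computed 84.4 kcal/mol by 0.1 kcal/mol: inside the margin. For steps of this kind the more reliable ωB97M-V/def2-TZVP puts the electronic barrier about 8 kcal/mol higher than B3LYP-D3(BJ)/def2-SVP does, which would make it about 99 kcal/mol for this step.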